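The reaction as drawn is `C/[C:6](=[CH:1]/[C:7](C1CC1)=[O:3])[O:5][SiH:2](C)C>>C[C:6](/[CH:1]=[C:7](/C1CC1)[O:3][SiH:2](C)C)=[O:5]`. The step drawn here, read from left to right, is a 1,5-shift of a silyl group between the two oxygens of a silyl enol ether of a 1,3-dicarbonyl compound. On the left, C6 carries a methyl group, O5 and a double bond to C1. C1 bears one hydrogen and is the single carbon between C6 and C7. C7 is the carbonyl carbon of a ketone: it carries a cyclopropyl group and the doubly bonded O3. O5 is bonded to Si2, and Si2 carries one hydrogen and two methyl groups. Si2 passes from O5 to O3: the O5-Si2 bond breaks and the O3-Si2 bond forms. In the carbon-oxygen framework, C6-O5 rises to a double bond and O3-C7 drops to a single bond. Along the carbon chain, C1-C6 drops to a single bond and C7-C1 rises to a double bond. In the product, C6 and its methyl group make up an acetyl group on C1, and C7 bears O3 and the cyclopropyl group. One level serves throughout, B3LYP-D3(BJ)/def2-SVP, and the energies are electronic; the zero of every barrier is the reactant at its lowest located minimum; the geometries are those optimised in the gas phase, and a solvent model enters by single-point energies on them. In a conductor-like polarizable continuum model of acetonitrile this step's barrier is 5.4 kcal/mol; in the SMD (solvation model based on density) continuum model of acetonitrile it is 5.1 kcal/mol; that makes a shift of -0.3 kcal/mol. With 171 steps of this class counted, the barrier shifts by a median of -0.2 kcal/mol, in eight of ten steps by -0.3 kcal/mol to -0.2 kcal/mol; this step belongs to those counted and lies at the lower edge of that span. With a further step of the class in view, to get the barrier in the SMD model of acetonitrile, take 0.2 kcal/mol off the one in the conductor-like model of acetonitrile; the margin that goes with the estimate is 0.1 kcal/mol, the span's greatest distance from the median; the margin tells how well the one model's barrier can stand in for the other's, nothing on either model's accuracy. Taking this step as the case, 5.4 kcal/mol less 0.2 kcal/mol is 5.2 kcal/mol, while the SMD model of acetonitrile gives 5.1 kcal/mol, a distance of 0.1 kcal/mol, inside the margin; had nothing been taken off, 0.3 kcal/mol would lie between the two.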